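The reactant `CCC[C:1]1=[CH:5][CH2:8][C:4](=[O:2])[CH2:9]1` is a five-membered ring in which the carbonyl carbon C4, bearing O2, lies between two methylene carbons, C8 and C9. Across the ring stands the double bond between C5 and C1, and C1 carries a propyl chain. In the step `CCC[C:1]1=[CH:5][CH2:8][C:4](=[O:2])[CH2:9]1>>CCC[C:1]([CH:5]=[CH2:8])=[CH2:9].[C-:4]#[O+:2]` the bonds C8-C4 and C9-C4 break. C8-C5 and C1-C9 each rise to a double bond, while C5-C1 drops to a single bond. The products are the open-chain diene `C=CC(=C)CCC` and carbon monoxide, `[C-]#[O+]`.

From the structures alone, the forecaster reasoned that the ring offers no built-in driving force for the loss of its carbonyl unit. It reasoned that the bonds to be given up are ordinary single bonds to ordinary methylene carbons. Both would have to stretch while C8 and C9 flatten, so the climb was expected to be steep. The propyl chain, in the forecaster's view, should do next to nothing to the barrier. For the energy balance, the forecaster argued that two single bonds would be traded for a tighter carbon-oxygen bond, a new double bond and the conjugation of the diene. It expected the electronic energy of the products to lie above that of the ring.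

Before any value is quoted the convention has to be fixed: energies are given in electronic energy at ωB97M-V/def2-TZVP//B3LYP-D3(BJ)/def2-SVP in the gas phase, unless something else is named, and a barrier is counted from the reactant at its lowest located minimum. For the saddle point of this extrusion the calculation finds a barrier of 56.7 kcal/mol in electronic energy above the reactant at its lowest located minimum at ωB97M-V/def2-TZVP//B3LYP-D3(BJ)/def2-SVP in the gas phase. On the height of the climb, the blind forecast of 58.0 kcal/mol for the barrier in electronic energy above the reactant at its lowest located minimum at ωB97M-V/def2-TZVP//B3LYP-D3(BJ)/def2-SVP in the gas phase came out 1.3 kcal/mol too high, which counts as a hit. For the two sides of the step the same treatment yields a reaction energy in electronic energy between the separate, relaxed molecules of the two sides at ωB97M-V/def2-TZVP//B3LYP-D3(BJ)/def2-SVP in the gas phase that comes to 25.7 kcal/mol. The blind forecast of 13.0 kcal/mol for the reaction energy in electronic energy between the separate, relaxed molecules of the two sides at ωB97M-V/def2-TZVP//B3LYP-D3(BJ)/def2-SVP in the gas phase came out 12.7 kcal/mol too low.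

The starting point of the count comes next. The same saddle point can also be quoted with a barrier of 56.4 kcal/mol in electronic energy above the minimum at the reactant end of the path at ωB97M-V/def2-TZVP//B3LYP-D3(BJ)/def2-SVP in the gas phase.

The remaining variable is the level applied to fixed geometries. Set side by side, on the geometries optimised at B3LYP-D3(BJ)/def2-SVP, the saddle point's and those of the minima on both sides, the barrier in electronic energy above the reactant at its lowest located minimum in the gas phase comes to 54.4 kcal/mol at B3LYP-D3(BJ)/def2-SVP, 52.5 kcal/mol at B3LYP-D3(BJ)/6-31G(d), 61.8 kcal/mol at PBE0-D3(BJ)/def2-SVP, 63.1 kcal/mol at ωB97X-D/def2-SVP and 56.7 kcal/mol at ωB97M-V/def2-TZVP. Each change can also be quoted as a shift against the geometry's own level. With the other basis set, going from B3LYP-D3(BJ)/def2-SVP to B3LYP-D3(BJ)/6-31G(d)//B3LYP-D3(BJ)/def2-SVP, in electronic energy in the gas phase, lowers the barrier, counted from the reactant at its lowest located minimum, by 1.9 kcal/mol. With another functional, going from B3LYP-D3(BJ)/def2-SVP to PBE0-D3(BJ)/def2-SVP//B3LYP-D3(BJ)/def2-SVP, in electronic energy in the gas phase, raises the barrier, counted from the reactant at its lowest located minimum, by 7.4 kcal/mol. Finally, going from B3LYP-D3(BJ)/def2-SVP to ωB97X-D/def2-SVP//B3LYP-D3(BJ)/def2-SVP, in electronic energy in the gas phase, raises the barrier, counted from the reactant at its lowest located minimum, by 8.7 kcal/mol.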